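`C1O[C@H]1[CH2:5][C:3]#[N:9]`

Look at the three atoms where everything happens: C5, C3 and N9, which at the saddle point form a ring of three atoms. You start from `C1O[C@H]1[CH2:5][C:3]#[N:9]`. The methylene carbon C5 hangs on the epoxide ring and carries the cyano group through C3, and C3 is triply bonded to N9. You end at `C1O[C@H]1[CH2:5][N+:9]#[C-:3]`, where the same methylene carbon holds N9, the nitrogen bears a formal positive charge and the terminal carbon C3 a formal negative one.

Which bonds must change? Only two. C3-C5 breaks, and N9-C5 forms. The epoxide ring is drawn the same on both sides of the arrow, and so is the triple bond between C3 and N9. The two-atom unit swings round on C5, and on the way C5 is in touch with both of its ends.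

Where do the structures come from? The saddle point and the minima on both sides of it were optimised at B3LYP-D3(BJ)/def2-SVP in the gas phase. Three further levels were then applied to those same structures. That leaves you with two questions. How much does the barrier move when the level changes? And how high is it at each level?

Before any energy, a word on conventions: what follows is electronic energy at B3LYP-D3(BJ)/def2-SVP in the gas phase wherever nothing else is named, with each barrier counted from the minimum at the reactant end of the path.

Take the shifts one level at a time, beginning with the neighbour of the geometry's own level. For that one, set against B3LYP-D3(BJ)/def2-SVP, B3LYP/def2-SVP//B3LYP-D3(BJ)/def2-SVP moves the barrier, counted from the minimum at the reactant end of the path, by 0.4 kcal/mol, which counts as about the same, both in electronic energy in the gas phase.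

Now change to the next level on our list. What happens there? Here, set against B3LYP-D3(BJ)/def2-SVP, M06-2X/def2-TZVP//B3LYP-D3(BJ)/def2-SVP lowers the barrier, counted from the minimum at the reactant end of the path, by 4.5 kcal/mol, both in electronic energy in the gas phase.

One level remains. For it, set against B3LYP-D3(BJ)/def2-SVP, ωB97M-V/def2-TZVP//B3LYP-D3(BJ)/def2-SVP lowers the barrier, counted from the minimum at the reactant end of the path, by 5.4 kcal/mol, both in electronic energy in the gas phase.

You now have the shifts, and you can ask for the heights themselves. How high is the climb from the nitrile to the three-membered arrangement of C5, C3 and N9? In the same order of levels, keeping the structures of the saddle point and of the minima on both sides as B3LYP-D3(BJ)/def2-SVP gave them, the barrier in electronic energy above the minimum at the reactant end of the path in the gas phase is 63.9 kcal/mol at B3LYP-D3(BJ)/def2-SVP, 64.3 kcal/mol at B3LYP/def2-SVP, 59.4 kcal/mol at M06-2X/def2-TZVP and 58.6 kcal/mol at ωB97M-V/def2-TZVP.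

Last comes the other end of the path. What does it cost to hold the isocyanide in place of the nitrile? For the geometry's own level the calculation gives a reaction energy of 20.7 kcal/mol in electronic energy between the minima at the two ends of the path at B3LYP-D3(BJ)/def2-SVP in the gas phase. Its neighbour gives a reaction energy of 20.9 kcal/mol in electronic energy between the minima at the two ends of the path at B3LYP/def2-SVP//B3LYP-D3(BJ)/def2-SVP in the gas phase. Then the calculation gives a reaction energy of 20.5 kcal/mol in electronic energy between the minima at the two ends of the path at M06-2X/def2-TZVP//B3LYP-D3(BJ)/def2-SVP in the gas phase. The remaining level gives a reaction energy of 20.9 kcal/mol in electronic energy between the minima at the two ends of the path at ωB97M-V/def2-TZVP//B3LYP-D3(BJ)/def2-SVP in the gas phase.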